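Take the rearrangement `CC(C)[N+:2](N)([O-:5])[CH3:1]>>CC(C)[N:2](N)[O:5][CH3:1]`, in which a methyl group bonded to nitrogen in the reactant is bonded to oxygen in the product. How high is the barrier, and where between reactant and product does the transition state lie? What follows is electronic energy at B3LYP-D3/TZVP in the gas phase wherever nothing else is named, with each barrier counted from the reactant as the data set optimised it on its own. The energies are the RGD1 data set's own, at B3LYP-D3/TZVP; the set assigned the saddle point to this reaction with a trained classifier and reports no path followed from it at a DFT level; bond orders and charges are ours, at B3LYP-D3(BJ)/def2-SVP on the data set's geometries.

What do the drawn structures say? The reactant `CC(C)[N+:2]([CH3:1])(N)[O-:5]` has a nitrogen, N2, with a formal positive charge and four neighbours: an isopropyl group, an amino group, the methyl carbon C1 and the oxygen O5, which bears the formal negative charge. The product `[CH3:1][O:5][N:2](N)C(C)C` has a neutral N2 with three neighbours, and O5 sits between N2 and C1. No formal charges remain.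

Which bonds change? C1-N2 breaks and C1-O5 forms. The bond between N2 and O5 is drawn single on both sides, and the isopropyl and amino groups keep their places on N2.

What kind of transition state does this require? C1 exchanges one neighbour for the atom next to it, so the reacting atoms C1, N2 and O5 form a ring of three atoms. How close is the methyl carbon to each of its two partners there? The calculation gives C1-O5 at 1.90 Å and C1-N2 at 1.80 Å at the transition state.

How much bonding do these distances carry? A word on terms: by bond order is meant the Wiberg bond order in the IAO basis, by charge the IAO charge, at B3LYP-D3(BJ)/def2-SVP on the data set's geometries. The calculation gives C1-N2 with a bond order of 0.51 at the transition state and C1-O5 with a bond order of 0.41. As shares of each bond's change, C1-N2 stands at 46% of its change in bond order, and C1-O5 stands at 38% of its change in bond order.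

Where does that place the saddle point? For the pair of bonds, the two forming and breaking bonds have made 42% of their change in bond order on average. By the calculation's reckoning, the saddle point is central.

How is the charge spread over the three ring atoms, given that the reactant is drawn with separated formal charges and the product with none? The calculation finds N2 with a charge of 0.13 e at the transition state, C1 with a charge of -0.15 e and O5 with a charge of -0.59 e.

How high, then, is the climb to this three-membered arrangement? The calculation gives a barrier in electronic energy at B3LYP-D3/TZVP in the gas phase (above the reactant as the data set optimised it on its own) that comes to 60.1 kcal/mol.

How do the two sides stand against each other in energy? The calculation gives a reaction energy in electronic energy at B3LYP-D3/TZVP in the gas phase (between the molecules of the two sides, each as the data set optimised it on its own) that comes to -10.3 kcal/mol.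

And what does the way back cost? For the reverse reaction the calculation gives a reverse barrier in electronic energy at B3LYP-D3/TZVP in the gas phase (above the product as the data set optimised it on its own) that comes to 70.4 kcal/mol.

In short: a barrier of 60.1 kcal/mol in electronic energy at B3LYP-D3/TZVP in the gas phase (above the reactant as the data set optimised it on its own); a central transition state.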